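In the reactant `CO[B:6](OC)[CH2:5]/[CH:9]=[CH:1]/c1cccc(C#N)c1`, boron B6 bears two methoxy groups and one carbon substituent, the methylene carbon C5. C5 carries two hydrogens and is joined to C9. C9 carries one hydrogen and is joined to C1 by a double bond, drawn with E geometry. C1 carries one hydrogen and a benzene ring, and on that ring a cyano group stands meta to the ring carbon bonded to C1. The product is `CO[B:6](OC)[C@@H:1](c1cccc(C#N)c1)[CH:9]=[CH2:5]`, an isomer of the reactant. As drawn, from left to right, this step is a 1,3-borotropic shift of an allylboron compound.

On the product side, the new bond is B6-C1, and the bond B6-C5 is gone. The boron atom now has C1 as its carbon substituent, beside its two methoxy groups. C1 has four different partners: boron B6, the vinyl carbon C9, the ring carbon and one hydrogen. It is a stereocentre, drawn with one defined configuration, whereas the reactant as drawn has no stereocentre. The carbon chain also changes its bonding pattern: C9-C1 drops to a single bond, and C5-C9 rises to a double bond. C5, bonded to boron in the reactant, is the terminal methylene carbon of a vinyl group in the product, and that vinyl group hangs from C1 through C9.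

One set of geometries, optimised at B3LYP-D3(BJ)/def2-SVP, serves both levels; a reaction energy is the difference between the reactant and the product, each at its lowest located minimum; all energies are electronic energies in the gas phase. This step's reaction energy is 7.7 kcal/mol at B3LYP/def2-SVP and 5.5 kcal/mol at B3LYP-D3(BJ)/def2-SVP; the shift is -2.2 kcal/mol. Within the class, over 211 counted steps, the shift has a median of -1.9 kcal/mol, eight of ten from -2.9 kcal/mol to -0.8 kcal/mol; this step is among those counted and lies inside that span. With a further step of this class in hand, its reaction energy at B3LYP/def2-SVP less 1.9 kcal/mol stands for the one at B3LYP-D3(BJ)/def2-SVP, with a margin of 1.1 kcal/mol, as far as that span reaches from the median; it is the shift's spread that the margin measures: how near either level comes to the true value is another matter. On this step: 7.7 kcal/mol less 1.9 kcal/mol gives 5.8 kcal/mol; at B3LYP-D3(BJ)/def2-SVP the calculation gives 5.5 kcal/mol; the two values lie 0.3 kcal/mol apart, inside the margin.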